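What happens to this four-membered ring ester when it falls apart, and how high is the barrier on the way?

Let us begin with what sits on each ring atom, reading from the labelled reaction: `CC(=O)N(C)[C@H:7]1[CH2:4][O:2][C:1]1=O>>CC(=O)N(C)[CH:7]=[C:1]=O.[CH2:4]=[O:2]`. C7 carries one hydrogen and a nitrogen, and that nitrogen in turn bears a methyl group and an acetyl group. C7 is also the one stereocentre of the reactant as drawn. Next to it stands C4, a methylene carbon with two hydrogens. C4 is bonded to O2, the ring oxygen, and O2 is bonded to C1. C1 is the carbonyl carbon of the ester, and its bond to C7 closes the ring. So the reactant, `CC(=O)N(C)[C@H]1COC1=O`, has a four-membered ring of three carbons and one oxygen, with the amide nitrogen attached to one ring carbon.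

Now take the right-hand side, slowly. It shows two molecules, so the ring is gone. One is the ketene `CC(=O)N(C)[CH:7]=[C:1]=O`, which keeps the nitrogen on C7 and the carbonyl oxygen on C1. The other is formaldehyde, `[CH2:4]=[O:2]`, made of C4 and O2 with the two hydrogens of C4. Set the two sides next to each other and you can name the bonds. C7-C4 breaks. O2-C1 breaks. C7-C1 rises to a double bond, and C4-O2 rises to a double bond. C7 in the ketene is no stereocentre. Nothing changes in the acetyl group or in the methyl group on nitrogen. The drawing alone leaves the height of the barrier open.

Each number in a solvent rests on single points at the gas-phase geometries, in electronic energy at B3LYP-D3(BJ)/def2-SVP, and is set against the gas phase; the barrier is counted from the minimum at the reactant end of the path; up to 0.5 kcal/mol counts as about the same. The calculation gives this ring opening a barrier of 49.5 kcal/mol in the gas phase. For acetonitrile, the conductor-like model raises the barrier by 1.2 kcal/mol; SMD raises it by 2.2 kcal/mol. For toluene, the conductor-like model raises the barrier by 0.8 kcal/mol; SMD raises it by 1.4 kcal/mol. In the conductor-like model the barrier comes out about the same in acetonitrile and in toluene: 0.4 kcal/mol apart. Charges are IAO charges. The labelled atoms are C7, the ring carbon bearing the nitrogen, C4, the methylene carbon, O2, the ring oxygen, and C1, the carbonyl carbon: at them C7-C4 and O2-C1 break, while C7-C1 and C4-O2 each rise to a double bond. At the transition state the labelled atoms bear about as much charge, signs aside, as at the reactant end of the path. Of every 100 steps computed alike whose labelled atoms bear about as much charge, signs aside, at the transition state, acetonitrile in the conductor-like model lowers the barrier in 51, leaves it about the same in 33 and raises it in 16: this step is one of the 16 with the higher barrier; in SMD acetonitrile raises this step's barrier. B3LYP-D3(BJ)/def2-SVP puts this step's gas-phase barrier too low: on the same geometries ωB97M-V/def2-TZVP gives 57.2 kcal/mol.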